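`c1ccccc1CN(C)S(=O)(=O)c1ccc(cc1)S([N:4]1[CH2:6][CH2:5][CH2:2][C@H:7]([CH2:3]1)[C:1](OCC)=O)(=O)=O`

The ring C7-C3-N4-C6-C5-C2 is the part that moves.

`c1ccccc1CN(C)S(=O)(=O)c1ccc(cc1)S([N:4]1[CH2:6][CH2:5][CH2:2][C@H:7]([CH2:3]1)[C:1](OCC)=O)(=O)=O`

N4 bears a sulfonyl group attached to a benzene ring, and at the opposite position of that benzene ring sits a second sulfonyl group, whose nitrogen holds a methyl and a benzyl group. C7 bears the ethyl ester, with C1 as its carbonyl carbon. C3 lies between C7 and N4. No bond forms or breaks: this is a piperidine ring moving out of its chair. The chair is the one in which C1 on C7 is equatorial. A chair lies at the start and a twist-boat at the end. OrbMol v2 (a neural network potential) supplied both geometries and energies.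

The forecaster began with N4, reasoning that the electron-withdrawing arylsulfonyl group left this nitrogen flatter than an ordinary amine nitrogen, though still somewhat pyramidal, and that this flattening eased torsional strain around C3-N4-C6 as the ring distorted. Shorter carbon-nitrogen bonds and softer torsions around nitrogen also argued for taking the usual cost of distorting a carbon ring of the same size and shaving it down a little, for both the barrier and the twist-boat. The ester on C7 was judged comfortable at the start and able to stay pseudo-equatorial in the twist-boat, paying only a little for new eclipsing around C7-C2 and C7-C3. A small penalty from ester and sulfonyl oxygens pushed together near C3 was weighed against a slight favourable electrostatic contact, and the two were treated as nearly cancelling. The distant sulfonamide, benzyl and aryl parts were taken as spectators that only rotated to relax. The transition region was pictured as a half-chair with torsions at C5 and C2 near eclipsing, the cheap flattened nitrogen side leaving the all-carbon side to bear the strain. On these grounds the forecaster committed to figures for both energies, each somewhat below the carbon-ring values.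

The calculation then followed the ring from start to end. The potential was built to copy ωB97M-V in def2-TZVPD. The total pucker of the ring goes from 0.56 Å in the chair to 0.59 Å in the transition structure and to 0.80 Å in the twist-boat. The angle sum at N4 goes from about 355° in the chair to 352° at the saddle and to about 345° in the twist-boat. Values are gas-phase electronic energy, counted from the starting minimum. The chair crosses a 9.2 kcal/mol barrier. The path started from one starting conformer. For the barrier the guess came to 9.5 kcal/mol, 0.3 kcal/mol too high. The step ends 3.0 kcal/mol above its start. The guess for the end minus the start, 4.5 kcal/mol, was 1.5 kcal/mol too high. The twist-boat faces a return barrier of 6.2 kcal/mol. Other ways out of this chair, and the other chair, were not computed.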